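What could a forecaster see before any calculation, and what could it not see? It had the structures and the bonds that change, and it had no number at all. The step as drawn is `C=CC/[N+:1]([O-:4])=[CH:2]/c1ccccc1.FC(F)(F)[C:9]#[CH:8]>>C=CC[N:1]1[O:4][CH:8]=[C:9](C(F)(F)F)[C@H:2]1c1ccccc1`. As drawn, from left to right, this step is a 1,3-dipolar cycloaddition of a nitrone to an alkyne. Partner A is `C=CC/[N+:1]([O-:4])=[CH:2]/c1ccccc1`, which bears N1, C2 and O4, and partner B is `[CH:8]#[C:9]C(F)(F)F`, which bears C8 and C9. N1 carries O4 and is doubly bonded to C2, and C2 carries the phenyl ring. C8 is the terminal carbon of the triple bond, and C9 carries the trifluoromethyl group. Two bonds form, C2-C9 and O4-C8, while C2-N1 drops to a single bond and C9-C8 drops to a double bond. The drawn product holds a ring of five atoms.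

The forecaster reasoned that the trifluoromethyl group would pull electron density from partner B. It reasoned that the filled orbital of partner A should donate into the empty orbital of partner B. The forecaster expected the larger orbital coefficients to lie on O4 and C8. It expected a shorter distance for O4-C8 than for C2-C9 at the transition state. The forecaster concluded that the transition state would be early because partner B should bend only slightly. It argued that the trifluoromethyl group should speed the reaction. The forecaster assumed that an alkyne would still need a large distortion. It assumed that counting from the complex would add the energy of complexation.

What has to be known first? The geometry of the saddle point comes before any energy. The calculation locates a saddle point with a single imaginary frequency of 391i cm-1, and along the path the bonds change in one stage. The reacting atoms there form a ring of five atoms. How long is the new carbon-carbon contact? The optimised structure has C2-C9 at 2.26 Å at the transition state. The forecast of 2.25 Å for C2-C9 came out 0.01 Å too short, which counts as a hit. And the contact between oxygen and carbon? Here the same structure has O4-C8 at 1.99 Å. The forecast of 2.10 Å for O4-C8 came out 0.11 Å too long, which counts as a hit. What do these distances have to reach? The path ends with C2-C9 at 1.51 Å at the product end of the path and O4-C8 at 1.34 Å.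

How far have the bonds come in electronic terms? That question needs a measure. Charges are IAO charges and bond orders are Wiberg bond orders in the IAO basis, at B3LYP-D3(BJ)/def2-SVP. The new bonds appear as C2-C9 with a bond order of 0.29 at the transition state and O4-C8 with a bond order of 0.39. Among the existing bonds, the saddle point shows C2-N1 with a bond order of 1.36, C9-C8 with a bond order of 2.44 and N1-O4 with a bond order of 1.20. Set against the two ends of the path, C2-C9 has made 29% of its change in bond order, and O4-C8 has made 34% of its change in bond order. The two forming bonds have made 31% of their change in bond order on average. The blind forecast that the transition state would be early holds: this is an early transition state.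

Has charge crossed between the partners? Partner A has given up 0.11 e of charge at the transition state, and partner B has taken up 0.11 e of charge at the transition state. Atom by atom, the oxygen shows -0.52 e on O4 at the reactant end of the path and -0.41 e on O4 at the transition state.

What does reaching this geometry cost? An energy now has to be defined with care: the level is ωB97M-V/def2-TZVP//B3LYP-D3(BJ)/def2-SVP in the gas phase, the energies are given in enthalpy and a barrier is counted from the complex of the two partners, unless something else is named. The cost for the first molecule is an electronic distortion energy of partner A of 14.2 kcal/mol at B3LYP-D3(BJ)/def2-SVP in the gas phase. The second molecule requires an electronic distortion energy of partner B of 11.5 kcal/mol at B3LYP-D3(BJ)/def2-SVP in the gas phase. Against these costs stands an electronic interaction energy of -20.2 kcal/mol between the two distorted partners at the transition state at B3LYP-D3(BJ)/def2-SVP in the gas phase. The 14.2 kcal/mol of electronic energy to distort partner A, the 11.5 kcal/mol of electronic energy to distort partner B and the electronic interaction energy of -20.2 kcal/mol between them add up to the barrier of 5.5 kcal/mol in electronic energy above the separated molecules at B3LYP-D3(BJ)/def2-SVP in the gas phase.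

What of the step as a whole? It comes with a reaction energy of -45.9 kcal/mol between the minima at the two ends of the path, in enthalpy at ωB97M-V/def2-TZVP//B3LYP-D3(BJ)/def2-SVP in the gas phase. One question remains: how high is the climb from the complex? The calculation arrives at a barrier that comes to 16.6 kcal/mol above the complex of the two partners, in enthalpy at ωB97M-V/def2-TZVP//B3LYP-D3(BJ)/def2-SVP in the gas phase. The blind forecast of 16.0 kcal/mol for the barrier in enthalpy above the complex of the two partners at ωB97M-V/def2-TZVP//B3LYP-D3(BJ)/def2-SVP in the gas phase came out 0.6 kcal/mol too low, which counts as a hit.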